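In `CO[C:7]1=[CH:5][CH:2]=[CH:4][C@H:3]1[SiH3:9]`, a silyl group and a hydrogen sit on C3, and a methoxy group sits on C7, a ring neighbour of C3. The other ring neighbour of C3 is C4, which carries a single hydrogen, as do C2 and C5. The molecule is a five-membered carbon ring with two double bonds and one saturated ring carbon. The labelled form, `CO[C:7]1=[CH:5][CH:2]=[CH:4][C@H:3]1[SiH3:9]`, gives the sequence around the ring: C3, C4, C2, C5, C7, and back to C3. The saturated ring carbon is C3. The methoxy group therefore stands on a double-bond carbon directly joined to the carbon that holds the silyl group, and Si9 is bonded to C3 alone among the ring atoms.

The reaction as a whole is `CO[C:7]1=[CH:5][CH:2]=[CH:4][C@H:3]1[SiH3:9]>>CO[C:7]1=[CH:3][C@H:4]([SiH3:9])[CH:2]=[CH:5]1`. The silyl group moves around the ring from C3 to C4, the ring neighbour of C3 other than C7: Si9-C4 forms and Si9-C3 breaks. In the same step, C3-C7 and C2-C5 each rise to a double bond, while C4-C2 and C5-C7 each drop to a single bond.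

The product, `COC1=C[C@H]([SiH3])C=C1`, is an isomer of the reactant and again a five-membered carbon ring with two double bonds and one saturated ring carbon. Its labelled form is `CO[C:7]1=[CH:3][C@H:4]([SiH3:9])[CH:2]=[CH:5]1`. The saturated carbon is now C4, which bears the silyl group and a hydrogen. C3 keeps its hydrogen and now stands as a double-bond carbon between C7 and C4. The methoxy group stays on C7, so in the product C3 separates the carbon bearing the methoxy group from the carbon bearing the silyl group. C2 and C5 each keep their hydrogen.

For this reaction's class there is a card, counted over 43 reactions that we computed ourselves; as drawn, each is a [1,5]-sigmatropic shift of a silyl group around a cyclopentadiene ring, and each has a path that joins its two ends; all of them are computed here along the path that moves the silyl group from the saturated ring carbon to the neighbouring ring carbon on the side away from the ring's other group, and start from a 5-(dimethylsilyl)cyclopentadiene with a group at position 1, a 5-silylcyclopentadiene with a group at position 1 or a 5-(trimethylsilyl)cyclopentadiene with a group at position 1. A barrier counts from the minimum at the reactant end of the path; all energies are electronic, at ωB97M-V/def2-TZVP//B3LYP-D3(BJ)/def2-SVP in the gas phase. The card's barriers have a median of 12.8 kcal/mol; eight of ten lie between 12.3 kcal/mol and 14.3 kcal/mol. As an estimate for a member left out, the median of the others has a mean absolute error of 0.7 kcal/mol; for 91% of the members it lies within two kcal/mol. Made without this reaction, the estimate is 12.8 kcal/mol. Computed for this reaction itself, the barrier is 15.5 kcal/mol. Against the card's middle eight tenths this barrier lies over the span's upper end. The estimate is 2.7 kcal/mol too low; this miss is larger than the card's mean error, 0.7 kcal/mol. At the saddle point, for Si9-C4 eight of ten of the card's reactions have 2.14 Å to 2.20 Å, the card estimates 2.15 Å, and the calculation gives 2.12 Å; for Si9-C3 eight of ten of the card's reactions have 2.14 Å to 2.19 Å, the card estimates 2.16 Å, and the calculation gives 2.14 Å. As judged by how far its bonds have changed, the saddle point is central.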